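`c1ccc([C:3]#[N+:2][S-:7])cc1.Cl[C:1]#[CH:8]`

Let us start on the left of the board, with the groups around the reacting atoms. C3 carries a phenyl ring and is joined by a triple bond to N2. N2 carries the positive formal charge and is bonded in turn to S7, which carries the negative formal charge and has no other neighbour. So the chain of reacting atoms in this partner runs C3, N2, S7, with the phenyl ring at one end and the bare sulfur at the other. In the second partner, C1 carries a chlorine and C8 carries a hydrogen, and a triple bond joins these two carbons. Here is the step as drawn: `c1ccc([C:3]#[N+:2][S-:7])cc1.Cl[C:1]#[CH:8]>>Cl[c:1]1[c:3](-c2ccccc2)[n:2][s:7][cH:8]1`

The ring on the right of the arrow is five-membered. Going round it we read C1, C3, N2, S7 and C8. The phenyl ring stays on C3, the chlorine on C1 and the hydrogen on C8. Two bonds form: C3-C1 joins the carbon bearing the phenyl ring to the carbon bearing the chlorine, and S7-C8 joins the sulfur to the carbon bearing the hydrogen. Every atom on the left of the arrow stands in the one molecule on the right.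

The step drawn here, read from left to right, is a 1,3-dipolar cycloaddition of a nitrile sulfide to an alkyne.

We have three things to ask as we walk this path, and we take each one as we reach it. First we fix our terms. Energies are given in electronic energy at B3LYP-D3(BJ)/def2-SVP in the gas phase and a barrier is counted from the complex of the two partners, unless something else is named. Bond orders are Wiberg bond orders in the IAO basis. The path runs in one stage.

Where does the transition state lie? The transition state comes at 23% of the stretch of the path in which the bonds change. At that point we look at the pair C3 and C1, and at the pair S7 and C8. Once 23% of the stretch of the path in which the bonds change lies behind, the electronic energy at B3LYP-D3(BJ)/def2-SVP in the gas phase has come to 15.4 kcal/mol above the complex of the two partners; C3-C1 measures 2.37 Å (bond order 0.21), S7-C8 measures 2.66 Å (0.25).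

How high is that climb? The calculation finds a barrier of 15.4 kcal/mol at B3LYP-D3(BJ)/def2-SVP in the gas phase, in electronic energy, above the complex of the two partners. Beside it stands a barrier of 17.9 kcal/mol at ωB97M-V/def2-TZVP//B3LYP-D3(BJ)/def2-SVP in the gas phase, in electronic energy, above the complex of the two partners.

How far have the two forming bonds come at this transition state? The two forming bonds have made 19% of their change in bond order at the transition state, on average: by that measure (under 40% early, over 60% late) it is early; where it lies on the way, in per cent of the stretch, is another measure.

Then we return to C3-C1 and S7-C8. Once 98% of the stretch of the path in which the bonds change lies behind, the electronic energy at B3LYP-D3(BJ)/def2-SVP in the gas phase has come to 64.5 kcal/mol below the complex of the two partners; C3-C1 measures 1.47 Å (bond order 1.15), S7-C8 measures 1.89 Å (1.11). At 98% of that stretch the path is not yet at its end: the energy there lies 12.1 kcal/mol above the minimum at the product end of the path. The step as a whole has a -76.6 kcal/mol reaction energy at B3LYP-D3(BJ)/def2-SVP in the gas phase, in electronic energy, between the minima at the two ends of the path. This step's reaction energy is better taken from ωB97M-V/def2-TZVP, which on the same geometries gives -84.8 kcal/mol.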